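Student: How close can somebody come to the barrier and the transition state of this step from the drawing alone?

Tutor: Begin with what the forecaster could see, and what not. The forecaster could see the structures, the bonds that change, the level, the medium and what was asked. It could see no number of the calculation. The step as drawn is `CO[B:1](OC)[C@H:6]1[CH:5]=[CH:2][CH:7]=[C:8]1c1cccnc1>>CO[B:1](OC)[C@@:8]1(c2cccnc2)[CH:6]=[CH:5][CH:2]=[CH:7]1`.

Read the drawing first. On the left the five-membered ring carries the dimethoxyboryl group on C6, a carbon that also bears a hydrogen. The pyridyl ring stands on the neighbouring carbon C8. On the right both groups stand on C8, and C6 keeps its hydrogen alone. B1-C8 forms and B1-C6 breaks in the same step. C6-C5 rises to a double bond, and C7-C2 rises to a double bond. C8-C7 drops to a single bond, and C2-C5 drops to a single bond.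

As drawn, from left to right, this step is a [1,5]-sigmatropic shift of a boryl group around a cyclopentadiene ring.

Now the reasoning from those structures. The forecaster reasoned that an empty p orbital on boron would overlap with the diene and ease the shift through a three-centre arrangement over C6 and C8. It reasoned that the two methoxy groups would donate lone-pair density into that orbital and make boron a weaker acceptor. It reasoned that the pyridyl ring would be pushed out of conjugation with the diene once boron arrived on C8. The forecaster judged that both features should raise the barrier and make the step uphill. An uphill step should shift the transition state toward the product side, so the forecaster expected a saddle point that is late rather than central. The forecaster expected both boron-carbon bonds to be stretched beyond a normal single bond at that point. It guessed one length for each of them and one figure for the barrier.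

Now to the calculation, starting with the bond that breaks. The optimised reactant has B1-C6 measuring 1.60 Å at the reactant end of the path. The saddle point brings B1-C6 measuring 1.87 Å at the transition state. The forecast of 2.10 Å for B1-C6 came out 0.23 Å too long.

The bond that forms appears in the optimised product with B1-C8 measuring 1.62 Å at the product end of the path. At the saddle point the calculation has B1-C8 measuring 1.80 Å at the transition state. The forecast of 2.02 Å for B1-C8 came out 0.22 Å too long. Side by side, B1-C6 at the transition state, 1.87 Å, is longer than B1-C8, 1.80 Å.

How far the bonds have come needs a measure, and here by bond order is meant the Wiberg bond order in the IAO basis, by charge the IAO charge, at B3LYP-D3(BJ)/def2-SVP. Look at the atoms on the left of the arrow: the optimised reactant has C6 with a charge of -0.27 e at the reactant end of the path and C8 with a charge of 0.00 e. The saddle point has C6 with a charge of -0.19 e at the transition state and C8 with a charge of -0.07 e. For boron the two values are B1 with a charge of 0.49 e at the reactant end of the path and B1 with a charge of 0.50 e at the transition state.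

Next the bonds themselves. The saddle point has a bond order of 0.50 for B1-C8 and a bond order of 0.43 for B1-C6. Around the ring it has a bond order of 1.36 for C6-C5 and a bond order of 1.51 for C7-C2. Beside them stand a bond order of 1.22 for C8-C7 and a bond order of 1.39 for C2-C5. B1-C8 has covered 59% of the way to its product bond order, and B1-C6 has covered 56% of the way to its product bond order. The two forming and breaking bonds have made 58% of their change in bond order on average. The blind forecast that the transition state would be late does not hold: the saddle point is central.

That leaves the height of the step. Barriers are counted from the minimum at the reactant end of the path; unless something else is named they are given in free energy (harmonic, 1 M), in the gas phase, at ωB97M-V/def2-TZVP//B3LYP-D3(BJ)/def2-SVP. For the step as a whole the calculation has a reaction energy of 9.2 kcal/mol in free energy (harmonic, 1 M) between the minima at the two ends of the path at ωB97M-V/def2-TZVP//B3LYP-D3(BJ)/def2-SVP in the gas phase. On the geometries optimised at B3LYP-D3(BJ)/def2-SVP, the saddle point's and those of the minima on both sides, the barrier in free energy (harmonic, 1 M) above the minimum at the reactant end of the path in the gas phase comes to 19.5 kcal/mol at B3LYP-D3(BJ)/def2-SVP, 20.6 kcal/mol at B3LYP-D3(BJ)/def2-TZVP, 17.7 kcal/mol at M06-2X/def2-TZVP, 16.6 kcal/mol at PBE0-D3(BJ)/def2-SVP and 18.2 kcal/mol at ωB97M-V/def2-TZVP. The blind forecast of 22.0 kcal/mol for the barrier in free energy (harmonic, 1 M) above the minimum at the reactant end of the path at ωB97M-V/def2-TZVP//B3LYP-D3(BJ)/def2-SVP in the gas phase came out 3.8 kcal/mol too high.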